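The bonds in `O=[N+]([O-])c1cccc([N:6]=[N+:1]=[N-:8])c1.C[C:5]#[C:4]Br>>C[c:5]1[n:6](-c2cccc([N+](=O)[O-])c2)[n:1][n:8][c:4]1Br` come straight off the labels. N6-C5 has to form, and N8-C4 has to form. Nothing breaks outright. N6-N1 and N1-N8 are double bonds in the azide as drawn and ring bonds in the product. C5-C4 is a triple bond on the left and a ring bond on the right. C5 keeps its methyl group, C4 keeps its bromine, and N6 keeps the nitrophenyl ring. I count the product ring: C5, N6, N1, N8, C4, so it is five-membered.

The step drawn here, read from left to right, is a 1,3-dipolar cycloaddition of an azide to an alkyne.

Now the geometry. I take the saddle point and the minima on both sides as optimised at B3LYP-D3(BJ)/def2-SVP. Every other level is a single point on those geometries. How high is the saddle point? How far does that number differ from level to level? I need a convention before I touch an energy. What follows is electronic energy at B3LYP-D3(BJ)/def2-SVP in the gas phase wherever nothing else is named, with each barrier counted from the separated molecules.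

I go through the shifts one level at a time. I start by changing the basis set alone. Set against B3LYP-D3(BJ)/def2-SVP, B3LYP-D3(BJ)/6-31G(d)//B3LYP-D3(BJ)/def2-SVP lowers the barrier, counted from the separated molecules, by 2.0 kcal/mol, both in electronic energy in the gas phase. I change the basis set once again. Set against B3LYP-D3(BJ)/def2-SVP, B3LYP-D3(BJ)/def2-TZVP//B3LYP-D3(BJ)/def2-SVP raises the barrier, counted from the separated molecules, by 2.8 kcal/mol, both in electronic energy in the gas phase. Next I keep the basis set of the optimisation and change the functional. Set against B3LYP-D3(BJ)/def2-SVP, PBE0-D3(BJ)/def2-SVP//B3LYP-D3(BJ)/def2-SVP moves the barrier, counted from the separated molecules, by 0.7 kcal/mol, which counts as about the same, both in electronic energy in the gas phase. My last move changes both functional and basis set. Set against B3LYP-D3(BJ)/def2-SVP, M06-2X/def2-TZVP//B3LYP-D3(BJ)/def2-SVP raises the barrier, counted from the separated molecules, by 8.9 kcal/mol, both in electronic energy in the gas phase.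

Now the barriers themselves, in the same order. I begin at the geometry's own level, with a 15.5 kcal/mol barrier in electronic energy above the separated molecules at B3LYP-D3(BJ)/def2-SVP in the gas phase. Next I write down a 13.6 kcal/mol barrier in electronic energy above the separated molecules at B3LYP-D3(BJ)/6-31G(d)//B3LYP-D3(BJ)/def2-SVP in the gas phase. Then comes an 18.4 kcal/mol barrier in electronic energy above the separated molecules at B3LYP-D3(BJ)/def2-TZVP//B3LYP-D3(BJ)/def2-SVP in the gas phase. After that I note a 16.3 kcal/mol barrier in electronic energy above the separated molecules at PBE0-D3(BJ)/def2-SVP//B3LYP-D3(BJ)/def2-SVP in the gas phase. The line closes with a 24.4 kcal/mol barrier in electronic energy above the separated molecules at M06-2X/def2-TZVP//B3LYP-D3(BJ)/def2-SVP in the gas phase.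

What separates the two ends of the step? I keep the same order of levels. I start with a reaction energy in electronic energy between the separate, relaxed molecules of the two sides at B3LYP-D3(BJ)/def2-SVP in the gas phase that comes to -72.3 kcal/mol. Beside it I put a reaction energy in electronic energy between the separate, relaxed molecules of the two sides at B3LYP-D3(BJ)/6-31G(d)//B3LYP-D3(BJ)/def2-SVP in the gas phase that comes to -75.2 kcal/mol. Then I have a reaction energy in electronic energy between the separate, relaxed molecules of the two sides at B3LYP-D3(BJ)/def2-TZVP//B3LYP-D3(BJ)/def2-SVP in the gas phase that comes to -65.7 kcal/mol. The next entry is a reaction energy in electronic energy between the separate, relaxed molecules of the two sides at PBE0-D3(BJ)/def2-SVP//B3LYP-D3(BJ)/def2-SVP in the gas phase that comes to -80.5 kcal/mol. I finish with a reaction energy in electronic energy between the separate, relaxed molecules of the two sides at M06-2X/def2-TZVP//B3LYP-D3(BJ)/def2-SVP in the gas phase that comes to -69.0 kcal/mol.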